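The question: how do the two ring openings of `COC(OC)[C@@]1(C)C(=O)C=C1C`, one to a Z-alkene and one to an E-alkene, compare in their transition states and barriers?

The molecule holds a four-membered ring with one carbonyl group and one double bond. The labelled form is `COC(OC)[C@@:4]1(C)[C:7](=O)[CH:6]=[C:1]1C`. C4 is the quaternary ring carbon: it bears a methyl group and a dimethoxymethyl group, and it is bonded to the carbonyl carbon C7 and to C1. Next to it, C1 bears a methyl group and is joined by the ring double bond to C6. C6 carries one hydrogen and links back to C7.

The step as drawn for the Z-alkene is `COC(OC)[C@@:4]1(C)[C:7](=O)[CH:6]=[C:1]1C>>COC(OC)/[C:4](C)=[C:1](/C)[CH:6]=[C:7]=O`, and for the E-alkene it is `COC(OC)[C@@:4]1(C)[C:7](=O)[CH:6]=[C:1]1C>>COC(OC)/[C:4](C)=[C:1](\C)[CH:6]=[C:7]=O`. In both drawings one bond breaks, C7-C4, and the ring is open. C7-C6 rises to a double bond, and C7 keeps its oxygen as the centre of the ketene end. C1-C4 rises to a double bond, and C6-C1 drops to a single bond. C4 keeps its methyl and dimethoxymethyl groups, C1 keeps its methyl group, and C6 keeps its hydrogen.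

The bonds are the same on both paths. The paths differ in the name of the alkene between C1 and C4: `COC(OC)/C(C)=C(/C)C=C=O` is the Z-alkene, and `COC(OC)/C(C)=C(\C)C=C=O` is the E-alkene.

Three things stay open. How far has C7-C4 gone at each transition state? How high is each barrier? And how wide is the gap between the two barriers?

To follow the breaking bond, a measure is needed, and here bond orders are Wiberg bond orders in the IAO basis, at B3LYP-D3(BJ)/def2-SVP. Take the Z-alkene path. In the calculation, C7-C4 stands at 64% of its change in bond order at the Z-alkene transition state. Turning to the E-alkene path, C7-C4 stands at 61% of its change in bond order at the E-alkene transition state.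

Now the heights. What follows is electronic energy at ωB97M-V/def2-TZVP on geometries from B3LYP-D3(BJ)/def2-SVP in the gas phase, with each barrier counted from the reactant at its lowest located minimum, wherever nothing else is named. Both paths leave the same reactant. For the two saddle points, the barrier in electronic energy above the reactant at its lowest located minimum at ωB97M-V/def2-TZVP//B3LYP-D3(BJ)/def2-SVP in the gas phase on the E-alkene path, 32.9 kcal/mol, and that on the Z-alkene path, 32.1 kcal/mol, are about the same. As for the gap, the barrier in electronic energy above the reactant at its lowest located minimum at ωB97M-V/def2-TZVP//B3LYP-D3(BJ)/def2-SVP in the gas phase of the Z-alkene path and that of the E-alkene path lie 0.8 kcal/mol apart, which counts as about the same. Can these two barriers name a path? Computed as they stand, the Z-alkene path and the E-alkene path lie too close to name a winner.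

What about the transition states themselves, and where do they stand along the way from ring to ketene? On their position, the transition state is late in both paths. Set side by side, the share of its change in bond order that C7-C4 has made at the E-alkene transition state, 61%, and that at the Z-alkene transition state, 64%, are about the same.

How do the two open products stand against the ring? For the two ends of the paths, the reaction energy in electronic energy between the reactant and the product, each at its lowest located minimum at ωB97M-V/def2-TZVP//B3LYP-D3(BJ)/def2-SVP in the gas phase on the E-alkene path, 4.9 kcal/mol, and that on the Z-alkene path, 5.6 kcal/mol, are about the same.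

The barrier pair comes once again, for comparison with the pair already given: the barrier in electronic energy above the reactant at its lowest located minimum at B3LYP-D3(BJ)/def2-SVP in the gas phase on the E-alkene path, 30.4 kcal/mol, and that on the Z-alkene path, 29.7 kcal/mol, are about the same.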